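The bonds to be made and broken, atom by atom, are read from the labels of this reaction: `C[CH:3]=[O:6].C[CH:5](C)[CH2:4][OH:8]>>C[CH:3]([OH:6])[CH:5](C)C.[O:8]=[CH2:4]`. A carbon-carbon bond forms, a hydrogen-oxygen bond forms, a carbon-carbon bond breaks, a hydrogen-oxygen bond breaks, a carbon-oxygen single bond becomes a double bond and a carbon-oxygen double bond becomes a single bond: this step and the other members of its class, steps that start from two molecules, taken from a public data set and computed anew, share this pattern of bonds. The class takes in which changing bonds share an atom and leaves out all else in a structure; in size the members go up to 10 non-hydrogen atoms. The aldehyde `C[CH:3]=[O:6]` is acetaldehyde: its carbonyl carbon C3 carries a methyl group and a hydrogen and is double-bonded to O6. The alcohol `C[CH:5](C)[CH2:4][OH:8]` is isobutanol: O8 carries H8 and stands on the methylene carbon C4, and C4 is joined to C5, a carbon with two methyl groups and a hydrogen. C5-C3 forms and H8-O6 forms, while C5-C4 breaks and O8-H8 breaks. C4-O8 rises to a double bond, and C3-O6 drops to a single bond. At the saddle point the reacting atoms C3, O6, H8, O8, C4 and C5 form a ring of six atoms. The products are the secondary alcohol `C[CH:5](C)[CH:3](C)[OH:6]`, whose C3 now bears a hydroxyl group and an isopropyl group along with its methyl group and hydrogen, and formaldehyde, `[CH2:4]=[O:8]`, whose C4 carries two hydrogens and a double bond to O8. Barriers from the separated molecules, in electronic energy, in the gas phase, on geometries optimised at B3LYP-D3(BJ)/def2-SVP. Between M06-2X/def2-TZVP and ωB97M-V/def2-TZVP this step's barrier moves by +2.2 kcal/mol: from 72.9 kcal/mol to 75.1 kcal/mol. Eight of ten of the 119 steps of its class computed alike show a move between -0.2 kcal/mol and +2.2 kcal/mol, with a median of +1.4 kcal/mol: this step lies at the upper edge of that span. A median move of +1.4 kcal/mol is less than the scatter around it: the allowance counts for more than the median; for a next step of this class computed alike, add the class's median to its barrier at M06-2X/def2-TZVP and allow 1.6 kcal/mol either way for the barrier at ωB97M-V/def2-TZVP: of the steps counted, eight of ten or more bear that out. Taken as it is, this step's barrier at M06-2X/def2-TZVP misses the one at ωB97M-V/def2-TZVP by 2.2 kcal/mol; with the median added the sum reads 74.3 kcal/mol and misses by 0.8 kcal/mol: within the allowance. This step is itself among the 119 steps counted.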